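Student: When this diazo compound meets this imine, do the two new ring bonds grow in step?

Tutor: At the top of the climb, how far has each new bond come? Let us begin with the structures and work forward. Here is the step: `CC[CH:4]=[N+:3]=[N-:9].C[C:1](C)=[N:2]C(F)(F)F>>CC[C@@H:4]1[N:3]=[N:9][N:2](C(F)(F)F)[C:1]1(C)C`. As drawn, from left to right, this step is a 1,3-dipolar cycloaddition of a diazo compound to an imine. Partner A is `CC[CH:4]=[N+:3]=[N-:9]`, which bears N3, C4 and N9, and partner B is `C[C:1](C)=[N:2]C(F)(F)F`, which bears C1 and N2.

Look at what surrounds the reacting atoms. C4 bears an ethyl group and a hydrogen and is joined to N3, which is joined to the end nitrogen N9. C1 bears two methyl groups and is double-bonded to N2, and N2 carries the trifluoromethyl group. Two bonds form, C4-C1 and N9-N2. The product is a ring of five atoms. C4-N3 drops to a single bond, and C1-N2 drops to a single bond.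

That leaves several open questions. Which partner gives electrons as the two approach? The gap from the HOMO of partner A to the LUMO of partner B at B3LYP-D3(BJ)/def2-SVP, 4.5 eV, is smaller than the gap from the HOMO of partner B to the LUMO of partner A at B3LYP-D3(BJ)/def2-SVP, 6.5 eV. Bond orders are Wiberg bond orders in the IAO basis and charges are IAO charges, at B3LYP-D3(BJ)/def2-SVP. Partner A has given up 0.28 e of charge at the transition state, and partner B has taken up 0.28 e of charge at the transition state. To follow this on one atom, take C4, which carries -0.27 e on C4 at the reactant end of the path and then -0.11 e on C4 at the transition state.

Now for the saddle point itself. How long are the new links there? The optimised structure shows lengths of 2.03 Å for C4-C1 and 2.29 Å for N9-N2. The finished ring has C4-C1 at 1.56 Å at the product end of the path and N9-N2 at 1.39 Å. Which of the new bonds has come further? The bond order of N9-N2 at the transition state, 0.25, is smaller than that of C4-C1, 0.50. C4-C1 stands at 51% of its change in bond order at the transition state, while N9-N2 stands at 22% of its change in bond order. Along the path C4-C1 changes before N9-N2. Among the bonds already present, the calculation has a C4-N3 bond order of 1.15 at the transition state, a C1-N2 bond order of 1.38 and an N3-N9 bond order of 2.41.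

Where between the two ends does this structure lie? On average the two forming bonds stand at 37% of their change in bond order, and the saddle point is early. Does the path pause at an intermediate on the way? The path has a single stage.

How high is the climb, and where does it end? What follows is electronic energy at ωB97M-V/def2-TZVP on geometries from B3LYP-D3(BJ)/def2-SVP in the gas phase, with each barrier counted from the complex of the two partners, wherever nothing else is named. The calculation gives a 15.9 kcal/mol barrier at ωB97M-V/def2-TZVP//B3LYP-D3(BJ)/def2-SVP in the gas phase, in electronic energy, above the complex of the two partners. The step ends with a -22.2 kcal/mol reaction energy at ωB97M-V/def2-TZVP//B3LYP-D3(BJ)/def2-SVP in the gas phase, in electronic energy, between the minima at the two ends of the path.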